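`Cl[C:4]([CH:2]=[CH2:3])=[CH2:8].C[C:1]1=[CH:9]CCC1=O`

Student: How high is the barrier of this cycloaddition, and which number am I to quote when every level names its own?

Begin with the ring of atoms in which the bonds change. At the saddle point the reacting atoms C1, C3, C2, C4, C8 and C9 form a ring of six, and its shape is exo. The diene `Cl[C:4]([CH:2]=[CH2:3])=[CH2:8]` brings four of these atoms, C3, C2, C4 and C8, with the chlorine on C4. The enone `C[C:1]1=[CH:9]CCC1=O` brings C1, which bears the methyl group and stands next to the carbonyl carbon, and C9. Two bonds form: C3-C1 is a new bond and C8-C9 is a new bond. C3-C2 drops to a single bond, C4-C8 drops to a single bond and C1-C9 drops to a single bond, while C2-C4 rises to a double bond. The product is `C[C@@:1]12C(=O)CC[C@@H:9]1[CH2:8][C:4](Cl)=[CH:2][CH2:3]2`, in which a six-membered ring with the chlorine on its double bond is fused to the five-membered ketone ring.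

The saddle point and the minima on both sides were optimised at B3LYP-D3(BJ)/def2-SVP; each other level is a single point on those geometries. What does each level make of the climb? What does each make of the energy set free? How wide is the gap to the geometry's own level?

A convention comes before any energy: energies are given in electronic energy at B3LYP-D3(BJ)/def2-SVP in the gas phase, unless something else is named, and a barrier is counted from the separated molecules.

For the climb, the barrier in electronic energy above the separated molecules in the gas phase, always with the saddle point and the minima on both sides as optimised at B3LYP-D3(BJ)/def2-SVP, comes to 15.5 kcal/mol at B3LYP-D3(BJ)/def2-SVP, 22.1 kcal/mol at ωB97M-V/def2-TZVP and 19.3 kcal/mol at ωB97X-D/def2-SVP.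

Now the reaction energies. The geometry's own level yields a reaction energy of -39.3 kcal/mol in electronic energy between the separate, relaxed molecules of the two sides at B3LYP-D3(BJ)/def2-SVP in the gas phase. The next level has a reaction energy of -41.2 kcal/mol in electronic energy between the separate, relaxed molecules of the two sides at ωB97M-V/def2-TZVP//B3LYP-D3(BJ)/def2-SVP in the gas phase. The third delivers a reaction energy of -47.8 kcal/mol in electronic energy between the separate, relaxed molecules of the two sides at ωB97X-D/def2-SVP//B3LYP-D3(BJ)/def2-SVP in the gas phase.

The shifts remain, in the same order of levels. Set against B3LYP-D3(BJ)/def2-SVP, ωB97M-V/def2-TZVP//B3LYP-D3(BJ)/def2-SVP raises the barrier, counted from the separated molecules, by 6.6 kcal/mol, both in electronic energy in the gas phase. Set against B3LYP-D3(BJ)/def2-SVP, ωB97X-D/def2-SVP//B3LYP-D3(BJ)/def2-SVP raises the barrier, counted from the separated molecules, by 3.9 kcal/mol, both in electronic energy in the gas phase.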